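`[H]/[N:1]=[CH:3]/C(N)[C:2](C)([OH:4])[C:6](C)=O`

Let us draw the ring in which the bonds change: N1, C3, C6, C2, O4 and H4, six atoms. Here is the whole step, `[H]/[N:1]=[CH:3]/C(N)[C:2](C)([OH:4])[C:6](C)=O>>C[C:6](=O)[CH:3](C(N)[C:2](C)=[O:4])[NH2:1]`, and the reactant alone is `[H]/N=C/C(N)C(C)(O)C(C)=O`.

What can we read off the drawing? In the reactant, C2 is a quaternary carbon that carries a methyl group, the hydroxyl group O4-H4, the acetyl carbon C6, and the amine-bearing carbon that joins it to C3. C3 is the imine carbon, doubly bonded to N1. In the product, `C[C:6](=O)[CH:3]([NH2:1])C(N)[C:2](C)=[O:4]`, the acetyl group sits on C3, N1 is an amino nitrogen, and C2 is a ketone carbon. Two bonds form and two bonds break. C3-C6 forms. N1-H4 forms. C2-C6 breaks. O4-H4 breaks. Beside these, C2-O4 rises to a double bond, and C3-N1 drops to a single bond. One hydrogen changes its partner and one acetyl group changes its partner, all within the same ring.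

That leaves us with questions. Where does H4 stand at the saddle point, and where does the acetyl carbon C6 stand? How far has each of the forming and breaking bonds come?

We look at distances to begin with. The calculation gives C3-C6 at 2.36 Å and N1-H4 at 1.04 Å and C2-C6 at 2.02 Å and O4-H4 at 1.78 Å at the transition state.

For a second measure we need a convention: the charges are IAO charges and the bond orders are of Wiberg's kind, in the IAO basis, at B3LYP-D3(BJ)/def2-SVP on the data set's geometries. On the hydrogen, O4-H4 stands at 88% of its change in bond order at the transition state, and N1-H4 stands at 85% of its change in bond order. Setting these two side by side, O4-H4 and N1-H4 are about equally far along at the transition state. On the acetyl carbon, C2-C6 stands at 53% of its change in bond order at the transition state, and C3-C6 stands at 23% of its change in bond order. How does the hydrogen compare with the carbon? The calculation finds that at the transition state, N1-H4 is further along than C3-C6, and that at the transition state, O4-H4 is further along than C2-C6.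

What have the two bonds that change order done at this point? The calculation gives a bond order of 1.42 for C2-O4 at the transition state and a bond order of 1.48 for C3-N1. How is the charge spread when the hydrogen has changed hands and C6 hangs between two carbons? The calculation puts a charge of -0.58 e on O4, a charge of -0.38 e on N1 and a charge of 0.23 e on C6.

Which side does the saddle point look like? By the calculation, the transition state is late, and it has a synchronicity of 0.74 at the transition state.

Now the energies, and a word on the convention: what follows is electronic energy at B3LYP-D3/TZVP in the gas phase wherever nothing else is named, with each barrier counted from the reactant as the data set optimised it on its own. The energies are the RGD1 data set's own, at B3LYP-D3/TZVP; the set assigned the saddle point to this reaction with a trained classifier and reports no path followed from it at a DFT level; bond orders and charges are ours, at B3LYP-D3(BJ)/def2-SVP on the data set's geometries. How high is the climb? The calculation gives a 48.1 kcal/mol barrier in electronic energy at B3LYP-D3/TZVP in the gas phase (above the reactant as the data set optimised it on its own). How do the two sides compare? It gives a reaction energy of -7.7 kcal/mol in electronic energy at B3LYP-D3/TZVP in the gas phase (between the molecules of the two sides, each as the data set optimised it on its own). For the way back it gives a 55.8 kcal/mol reverse barrier in electronic energy at B3LYP-D3/TZVP in the gas phase (above the product as the data set optimised it on its own).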